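`C=C[N:9]=[N+:8]=[N-:1].CC(C)[C:3](C)=[CH2:5]>>C=C[N:9]1[N:8]=[N:1][C@@:3](C)(C(C)C)[CH2:5]1`

`C=C[N:9]=[N+:8]=[N-:1].CO[C:3](C)=[CH2:5]>>C=C[N:9]1[N:8]=[N:1][C@@:3](C)(OC)[CH2:5]1`

The two reactions drawn here belong to one class: read from left to right, each is a 1,3-dipolar cycloaddition of an azide to an alkene.

The azide is the same in the isopropyl member and in the methoxy member: three nitrogens in a row, N9, N8 and N1, with a vinyl group on N9. The alkene has the same reacting part in both: a methylene end, C5, double-bonded to C3, and C3 carries a methyl group. Two bonds form, N9-C5 and N1-C3, and the drawing shows no bond breaking. N9-N8 drops to a single bond, and C5-C3 drops to a single bond. The one group that is changed sits directly on C3, an atom that takes on a new bond. In the isopropyl member that group is an isopropyl group, tied to C3 through its central carbon. In the methoxy member it is a methoxy group, tied to C3 through its oxygen. The two alkenes differ in nothing else. Each product is a five-membered ring of N9, N8, N1, C3 and C5, with a double bond between N8 and N1. The vinyl group is still on N9, and C3 is now a ring carbon carrying N1, C5, the methyl group and the changed group.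

Each structure is the one optimised at B3LYP-D3(BJ)/def2-SVP, whatever the level of its energy; the zero of both barriers is the separated molecules; the kind of energy and the medium stay the same throughout: electronic energy, in the gas phase; two barriers that lie 1.0 kcal/mol or less apart count as too close to call.

At B3LYP-D3(BJ)/def2-SVP, the isopropyl member has a barrier of 14.2 kcal/mol and the methoxy member one of 20.3 kcal/mol: the two lie 6.1 kcal/mol apart, and the isopropyl member has the lower barrier.

The isopropyl member's barrier stands at 18.4 kcal/mol and the methoxy member's at 24.2 kcal/mol at B3LYP-D3(BJ)/def2-TZVP: the two lie 5.8 kcal/mol apart, and the isopropyl member has the lower barrier.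

The isopropyl member's barrier moves by +4.2 kcal/mol from B3LYP-D3(BJ)/def2-SVP to B3LYP-D3(BJ)/def2-TZVP, the methoxy member's by +3.9 kcal/mol; the gap, the methoxy member's barrier less the isopropyl member's, goes from +6.1 kcal/mol to +5.8 kcal/mol: a move of 0.3 kcal/mol.

Among 648 counted pairs that 640 reactions of the class form, the median size of a barrier's move is 4.1 kcal/mol, that of a gap's move 0.5 kcal/mol; 1.0 kcal/mol or less is the move of eight gaps in ten; among the 382 pairs with a called gap at B3LYP-D3(BJ)/def2-SVP the order is the same at B3LYP-D3(BJ)/def2-TZVP for 316, the other way round for none and too close to call for 66; this pair is one of those counted.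

As for a further pair of this class, the gap at B3LYP-D3(BJ)/def2-TZVP is usually found within 1.0 kcal/mol of the gap at B3LYP-D3(BJ)/def2-SVP; a single barrier is another matter: its median move, 4.1 kcal/mol, is at least twice the gap's, 0.5 kcal/mol; none of these numbers says how accurate either level is.

The gap of this pair moves by 0.3 kcal/mol, which lies within the 1.0 kcal/mol that covers eight cases of ten; and the order stands: the lower barrier is the isopropyl member's at B3LYP-D3(BJ)/def2-SVP and at B3LYP-D3(BJ)/def2-TZVP.

How often such an estimate holds was counted on some computed cases of the class; for further cases it may hold less often.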